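In the step `[CH:9]#[N+:6][NH-:3].FC(F)(F)/[N:7]=[CH:8]/c1ccccc1>>FC(F)(F)[N:7]1[CH:9]=[N:6][NH:3][C@@H:8]1c1ccccc1`, what becomes of C9-N7 and N3-C8, the bonds to be made, and of C9-N6 and N7-C8, the multiple bonds of the two reactants, and what stands at the reacting atoms?

The step drawn here, read from left to right, is a 1,3-dipolar cycloaddition of a nitrile imine to an imine.

C9-N7 and N3-C8 are the two new bonds on the product side, and neither exists in the reactants. C9-N6 is a triple bond in the nitrile imine `[CH:9]#[N+:6][NH-:3]` and drops to a double bond in the product. N7-C8 is the double bond of the imine `FC(F)(F)/[N:7]=[CH:8]/c1ccccc1` and drops to a single bond. In the nitrile imine, C9, N6 and N3 form an open chain: C9 is the terminal carbon and carries one hydrogen, N6 bears a formal positive charge, and N3 carries one hydrogen and a formal negative charge. In the imine, N7 carries the trifluoromethyl group, and C8 carries the phenyl ring and one hydrogen; as drawn, the trifluoromethyl group and the phenyl ring stand trans across N7-C8. The product `FC(F)(F)[N:7]1[CH:9]=[N:6][NH:3][C@@H:8]1c1ccccc1` is a single molecule with a five-membered ring, in the order N7, C9, N6, N3, C8. Both formal charges are gone from it, with N6 and N3 neutral as drawn. C8 has become a stereocentre, drawn as one configuration.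

For both reaction energies the reactant side's energy is taken off the product side's: a difference between the separate, relaxed molecules of the two sides; in this class two molecules become one; the level is B3LYP-D3(BJ)/def2-SVP in the gas phase, for geometries and harmonic frequencies too; 298.15 K, every species an ideal gas at 1 atm.

This step has an electronic reaction energy of -53.9 kcal/mol; in free energy it stands at -35.6 kcal/mol: a correction of +18.3 kcal/mol.

+14.2 kcal/mol is the entropy term by itself: two freely moving molecules have become one, which trades translation and rotation for vibration; zero-point energy and thermal enthalpy make up the other +4.1 kcal/mol of the correction.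

Whatever the class, over 22,021 computed steps in which two molecules become one, the largest with 28 non-hydrogen atoms, +18.1 kcal/mol is the median correction, and from +16.1 kcal/mol to +19.7 kcal/mol lie four in five; so a step of no known class is estimated by its electronic reaction energy plus 18.1 kcal/mol, with 2.0 kcal/mol as the margin. That count is mostly of cycloadditions, though, and a whole class of any kind can lie outside its margin, often at about 15 kcal/mol.

For the 49 steps counted in this class alone the correction has a median of +19.2 kcal/mol and spans +18.1 kcal/mol to +20.5 kcal/mol in four cases of five; this step lies inside that range.

For a further step of the class: add 19.2 kcal/mol to its electronic reaction energy to obtain the one in free energy; margin 1.3 kcal/mol (how far that range reaches from its median); neither margin says how accurate a reaction energy is at this level: each measures the spread of the correction.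

The coarser rule, worked on this step, gives -35.8 kcal/mol where the calculation has -35.6 kcal/mol: 0.2 kcal/mol apart, inside the coarser rule's margin of 2.0 kcal/mol.

By the class's median, -53.9 kcal/mol plus 19.2 kcal/mol, the estimate for this step is -34.7 kcal/mol: a gap of 0.9 kcal/mol to the computed -35.6 kcal/mol, inside the class's margin of 1.3 kcal/mol; here the coarser rule comes nearer.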